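`Fc1cc(F)cc([C@H:7]2[CH:1]=[CH:9][O:3]2)c1`

The bond that has to break is O3-C7, in `Fc1cc(F)cc([C@H:7]2[CH:1]=[CH:9][O:3]2)c1>>Fc1cc(F)cc(/[CH:7]=[CH:1]/[CH:9]=[O:3])c1`. I see no new pair of atoms joined, so nothing forms as drawn. O3-C9 rises to a double bond. C1-C7 rises to a double bond. C9-C1 drops to a single bond. That makes four bonds to track.

As drawn, from left to right, this step is a four-electron ring opening of a 2H-oxete.

Now I read the reactant atom by atom. It holds a four-membered ring. The ring runs through C7, C1, C9 and O3, then back to C7. C7 has single bonds to O3, to C1, to one hydrogen and to the aryl ring with its two fluorine atoms. C1 and C9 share the double bond of the ring. O3 sits between C9 and C7, with a single bond to each.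

Next I read the product. It is an open chain. C7 still carries the aryl ring, and it holds C1 by a double bond. C9 holds C1 by a single bond and O3 by a double bond. C1 and C9 each still carry one hydrogen. O3 hangs on C9 alone, at the end of the chain. None of the bonds of the aryl ring is on my list.

So the whole job sits in four atoms: O3, C7, C1 and C9. I commit to watching O3-C7, the one bond that breaks.

Now I need a scale for heights and for bonds. What follows is electronic energy at B3LYP-D3(BJ)/def2-SVP in the gas phase wherever nothing else is named, with each barrier counted from the minimum at the reactant end of the path. By bond order is meant the Wiberg bond order in the IAO basis, by charge the IAO charge.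

I start with O3-C7. At 5% of the stretch of the path in which the bonds change the electronic energy at B3LYP-D3(BJ)/def2-SVP in the gas phase is 5.5 kcal/mol above the minimum at the reactant end of the path, with O3-C7 at 1.56 Å (bond order 0.86).

Does the path break into stages? The path runs in one stage.

Where does the transition state lie? The transition state lies at 57% of the stretch of the path in which the bonds change.

How high is it? The climb comes out as a barrier in electronic energy above the minimum at the reactant end of the path at B3LYP-D3(BJ)/def2-SVP in the gas phase that comes to 17.9 kcal/mol, next to a barrier in electronic energy above the minimum at the reactant end of the path at ωB97M-V/def2-TZVP//B3LYP-D3(BJ)/def2-SVP in the gas phase that comes to 22.2 kcal/mol.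

How far have the bond changes come there? Judged by how far the bond changes have come, the transition state is central.

Good. Where is O3-C7 half changed? O3-C7 is half changed at 58% of the stretch of the path in which the bonds change.

What is left of O3-C7 further on? At 76% of the stretch of the path in which the bonds change the electronic energy at B3LYP-D3(BJ)/def2-SVP in the gas phase is 14.2 kcal/mol above the minimum at the reactant end of the path, with O3-C7 at 2.11 Å (bond order 0.27).

The point at 76% of that stretch is not the path's end: its energy stands 46.6 kcal/mol above the minimum at the product end of the path. The calculation gives a reaction energy in electronic energy between the minima at the two ends of the path at B3LYP-D3(BJ)/def2-SVP in the gas phase that comes to -32.4 kcal/mol.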